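Start with the bonds in `CC[N+:7](=[CH2:3])[O-:5].C[C:9](C)=[N:2]CC#N>>CC[N:7]1[CH2:3][N:2](CC#N)[C:9](C)(C)[O:5]1`: C3-N2 and O5-C9 form, while C3-N7 drops to a single bond and N2-C9 drops to a single bond. N7, C3, N2, C9 and O5 make up the five-membered ring of the product. As drawn, from left to right, this step is a 1,3-dipolar cycloaddition of a nitrone to an imine. The transition state is endo, and its reacting atoms form a ring of five.

Now you ask: how high is the barrier of this step? And when somebody quotes that barrier, which number do they mean? You are about to see one saddle point carry several correct numbers.

The setting, unless another is named: electronic energy, ωB97M-V/def2-TZVP//B3LYP-D3(BJ)/def2-SVP, the gas phase, with a barrier measured from the separated molecules. In that setting the step has an 11.2 kcal/mol barrier at ωB97M-V/def2-TZVP//B3LYP-D3(BJ)/def2-SVP in the gas phase, in electronic energy, above the separated molecules.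

What does zero-point energy do? Put it in and you read a 13.0 kcal/mol barrier at ωB97M-V/def2-TZVP//B3LYP-D3(BJ)/def2-SVP in the gas phase, in electronic energy with zero-point energy, above the separated molecules. And enthalpy? Here you find a 12.2 kcal/mol barrier at ωB97M-V/def2-TZVP//B3LYP-D3(BJ)/def2-SVP in the gas phase, in enthalpy, above the separated molecules. Now take the free energy, where the calculation places the step at a 27.0 kcal/mol barrier at ωB97M-V/def2-TZVP//B3LYP-D3(BJ)/def2-SVP in the gas phase, in free energy (harmonic, 1 atm), above the separated molecules. What about the low modes? Treated after Grimme, they give a 27.1 kcal/mol barrier at ωB97M-V/def2-TZVP//B3LYP-D3(BJ)/def2-SVP in the gas phase, in free energy (low modes after Grimme, 1 atm), above the separated molecules.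

One more choice remains. The standard state says at what pressure or concentration each species is taken to stand when a free energy is quoted, and for dissolved molecules that reference is a fixed concentration. Switch the standard state and you meet a 25.1 kcal/mol barrier at ωB97M-V/def2-TZVP//B3LYP-D3(BJ)/def2-SVP in the gas phase, in free energy (harmonic, 1 M), above the separated molecules. Apply the Grimme treatment again and you meet a 25.2 kcal/mol barrier at ωB97M-V/def2-TZVP//B3LYP-D3(BJ)/def2-SVP in the gas phase, in free energy (low modes after Grimme, 1 M), above the separated molecules.

From where are you counting? Up to now, from the separated molecules. The two partners also form a complex, and that is a zero of its own. Counted from there, the step has a 20.8 kcal/mol barrier at ωB97M-V/def2-TZVP//B3LYP-D3(BJ)/def2-SVP in the gas phase, in electronic energy, above the complex of the two partners. The free energy from that complex comes to a 24.2 kcal/mol barrier at ωB97M-V/def2-TZVP//B3LYP-D3(BJ)/def2-SVP in the gas phase, in free energy (harmonic, 1 M), above the complex of the two partners. How far apart do the two zeros lie? Counted from the complex of the two partners the barrier in electronic energy at B3LYP-D3(BJ)/def2-SVP in the gas phase is 12.9 kcal/mol higher than counted from the separated molecules. The depth of the complex is no sharp number here: in a double-zeta basis close partners borrow each other's basis functions, and that lowers both the complex and the transition state by a few kcal/mol against the separated molecules.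

Where does the step lead? The step shows a -14.2 kcal/mol reaction energy at ωB97M-V/def2-TZVP//B3LYP-D3(BJ)/def2-SVP in the gas phase, in electronic energy, between the minima at the two ends of the path. The path spans a -9.6 kcal/mol reaction energy at B3LYP-D3(BJ)/def2-SVP in the gas phase, in electronic energy, between the minima at the two ends of the path.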